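`CC(C)/[CH:5]=[S+:8]/[O-:3].CC[C:6](C)=[CH2:1]`

Both reactions start from the same dipole, `CC(C)/[CH:5]=[S+:8]/[O-:3]`, in which C5 carries an isopropyl group, and both use an alkene with a methyl group on C6 and a methylene end at C1. In both, C5-C6 and O3-C1 form in the same step, and a ring of five atoms closes through C5, S8, O3, C1 and C6. The ethyl member is drawn as `CC(C)/[CH:5]=[S+:8]/[O-:3].CC[C:6](C)=[CH2:1]>>CC[C@@:6]1(C)[C@H:5](C(C)C)[S:8][O:3][CH2:1]1`. The 2-furyl member has `C[C:6](c1ccco1)=[CH2:1]` as its alkene, and the one difference is the remaining group on C6. That atom is itself a reacting atom, one end of the new bond C5-C6.

Three questions are open. How high is the barrier in each member? How far apart are the reacting atoms at each transition state? Where does each step end? For the energies, unless something else is named, an energy here is an electronic energy at ωB97M-V/def2-TZVP on geometries from B3LYP-D3(BJ)/def2-SVP in the gas phase, and a barrier is counted from the separated molecules. In the calculation, from the ethyl member to the 2-furyl member the barrier in electronic energy above the separated molecules at ωB97M-V/def2-TZVP//B3LYP-D3(BJ)/def2-SVP in the gas phase goes down by 2.5 kcal/mol, from 24.0 kcal/mol to 21.5 kcal/mol.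

The two transition states come next, and for these, by bond order is meant the Wiberg bond order in the IAO basis, by charge the IAO charge, at B3LYP-D3(BJ)/def2-SVP. On their position along the path, the transition state is early in both members. The varied group stands on C6. What, then, of the bond that ends at this atom? In the optimised structures, C5-C6 at the transition state of the ethyl member, 2.26 Å, is shorter than that bond at the transition state of the 2-furyl member, 2.36 Å. And what of the bond at the methylene end? Here, O3-C1 at the transition state of the 2-furyl member, 1.96 Å, is shorter than that bond at the transition state of the ethyl member, 2.09 Å. How evenly do the two bonds change? C5-C6 and O3-C1 are about equally far along at the transition state of the ethyl member.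

The charges can be read atom by atom. At the carbon that carries the group, the charge on C6 at the transition state of the 2-furyl member, -0.05 e, is more negative than that at the transition state of the ethyl member, -0.01 e. Across the forming bond at C5, the charge on C5 at the transition state of the ethyl member, -0.28 e, and that at the transition state of the 2-furyl member, -0.27 e, are about the same. At the other forming bond, the charge on C1 at the transition state of the ethyl member, -0.19 e, is more negative than that at the transition state of the 2-furyl member, -0.16 e, and the charge on O3 at the transition state of the 2-furyl member, -0.66 e, is more positive than that at the transition state of the ethyl member, -0.69 e.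

Each step ends in a ring of five atoms, `CC[C@]1(C)COS[C@H]1C(C)C` for the ethyl member and `CC(C)[C@H]1SOC[C@]1(C)c1ccco1` for the 2-furyl member. As for the energy of the whole step, the reaction energy in electronic energy between the separate, relaxed molecules of the two sides at ωB97M-V/def2-TZVP//B3LYP-D3(BJ)/def2-SVP in the gas phase for the 2-furyl member, -30.1 kcal/mol, is higher than that for the ethyl member, -31.5 kcal/mol. How do the barriers stand at the level of the geometries themselves? The barrier in electronic energy above the separated molecules at B3LYP-D3(BJ)/def2-SVP in the gas phase for the ethyl member, 12.4 kcal/mol, is higher than that for the 2-furyl member, 9.5 kcal/mol.

Which way does the barrier go with the C5-C6 distance at the transition state in this pair?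

In this pair the lower barrier in electronic energy above the separated molecules at ωB97M-V/def2-TZVP//B3LYP-D3(BJ)/def2-SVP in the gas phase goes with the longer C5-C6 distance at the transition state.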